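Which bonds have to be made and which broken in `C[C:4]#[N+:7][S-:5].CC(C)N(C)[C:3]#[N:6]>>CC(C)N(C)[c:3]1[s:5][n:7][c:4](C)[n:6]1`? C4-N6 and S5-C3 are the two new bonds, and they close a five-membered ring of C3, S5, N7, C4 and N6. C4-N7 and N6-C3 are triple bonds as drawn, and their atoms stay neighbours in that ring, so neither pair of atoms is parted. As drawn, from left to right, this step is a 1,3-dipolar cycloaddition of a nitrile sulfide to a nitrile.

What has to be known next is where the geometries come from. The saddle point and the minima on both sides were optimised at B3LYP-D3(BJ)/def2-SVP, and every other level is a single point on those geometries. The level is B3LYP-D3(BJ)/def2-SVP in the gas phase and the energies are given in electronic energy, unless something else is named; a barrier is counted from the separated molecules. A sceptic now has three things to ask. How high is the barrier at the level of the geometry? What does each other level give for the same saddle point? And by how much does each of those numbers differ from the reference?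

The reference is a barrier of 3.0 kcal/mol in electronic energy above the separated molecules at B3LYP-D3(BJ)/def2-SVP in the gas phase. Next comes a barrier of 10.5 kcal/mol in electronic energy above the separated molecules at B3LYP/6-31G(d)//B3LYP-D3(BJ)/def2-SVP in the gas phase. Two levels share a functional and differ in basis set. The first of them returns a barrier of 6.6 kcal/mol in electronic energy above the separated molecules at ωB97X-D/def2-SVP//B3LYP-D3(BJ)/def2-SVP in the gas phase. The second returns a barrier of 9.0 kcal/mol in electronic energy above the separated molecules at ωB97X-D/6-311+G(d,p)//B3LYP-D3(BJ)/def2-SVP in the gas phase. Two further functionals remain. One yields a barrier of 8.8 kcal/mol in electronic energy above the separated molecules at M06-2X/def2-TZVP//B3LYP-D3(BJ)/def2-SVP in the gas phase. The other yields a barrier of 6.9 kcal/mol in electronic energy above the separated molecules at ωB97M-V/def2-TZVP//B3LYP-D3(BJ)/def2-SVP in the gas phase.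

And what of the two ends of the step, level by level? The calculation starts from a reaction energy of -59.7 kcal/mol in electronic energy between the separate, relaxed molecules of the two sides at B3LYP-D3(BJ)/def2-SVP in the gas phase. Then comes a reaction energy of -51.3 kcal/mol in electronic energy between the separate, relaxed molecules of the two sides at B3LYP/6-31G(d)//B3LYP-D3(BJ)/def2-SVP in the gas phase. The pair with the shared functional brings a reaction energy of -64.7 kcal/mol in electronic energy between the separate, relaxed molecules of the two sides at ωB97X-D/def2-SVP//B3LYP-D3(BJ)/def2-SVP in the gas phase. Its partner brings a reaction energy of -59.4 kcal/mol in electronic energy between the separate, relaxed molecules of the two sides at ωB97X-D/6-311+G(d,p)//B3LYP-D3(BJ)/def2-SVP in the gas phase. The remaining two supply a reaction energy of -57.8 kcal/mol in electronic energy between the separate, relaxed molecules of the two sides at M06-2X/def2-TZVP//B3LYP-D3(BJ)/def2-SVP in the gas phase. Last stands a reaction energy of -63.7 kcal/mol in electronic energy between the separate, relaxed molecules of the two sides at ωB97M-V/def2-TZVP//B3LYP-D3(BJ)/def2-SVP in the gas phase.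

That leaves the third question, taken in the same order for the barrier. For the first single point, in electronic energy in the gas phase, the change from B3LYP-D3(BJ)/def2-SVP to B3LYP/6-31G(d)//B3LYP-D3(BJ)/def2-SVP raises the barrier, counted from the separated molecules, by 7.5 kcal/mol. For the first of the pair, in electronic energy in the gas phase, the change from B3LYP-D3(BJ)/def2-SVP to ωB97X-D/def2-SVP//B3LYP-D3(BJ)/def2-SVP raises the barrier, counted from the separated molecules, by 3.6 kcal/mol. For its partner, in electronic energy in the gas phase, the change from B3LYP-D3(BJ)/def2-SVP to ωB97X-D/6-311+G(d,p)//B3LYP-D3(BJ)/def2-SVP raises the barrier, counted from the separated molecules, by 6.0 kcal/mol. Of the remaining two, the first case reads out like this in the calculation: in electronic energy in the gas phase, the change from B3LYP-D3(BJ)/def2-SVP to M06-2X/def2-TZVP//B3LYP-D3(BJ)/def2-SVP raises the barrier, counted from the separated molecules, by 5.8 kcal/mol. For the final entry, in electronic energy in the gas phase, the change from B3LYP-D3(BJ)/def2-SVP to ωB97M-V/def2-TZVP//B3LYP-D3(BJ)/def2-SVP raises the barrier, counted from the separated molecules, by 3.9 kcal/mol.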